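Two bonds carry the step in `CO/[CH:7]=[CH:6]\[O:4][CH2:3]/[CH:1]=[CH:5]/C`. C7-C5 forms, and O4-C3 breaks. Around them the remaining bonds shift: C6-O4 rises to a double bond, C3-C1 rises to a double bond, C7-C6 drops to a single bond, and C1-C5 drops to a single bond. The outcome is the aldehyde `CO[C@@H:7]([C@@H:5](C)[CH:1]=[CH2:3])[CH:6]=[O:4]`.

What shape does the saddle point take? The reacting atoms C7, C6, O4, C3, C1 and C5 form a ring of six atoms there, and the calculation finds it as a chair.

How high is the climb to that chair? A number needs its convention stated beforehand: barriers are counted from the reactant at its lowest located minimum; unless something else is named they are given in electronic energy, in the gas phase, at ωB97M-V/def2-TZVP//B3LYP-D3(BJ)/def2-SVP. Under that convention the saddle point stands behind a 29.5 kcal/mol barrier in electronic energy above the reactant at its lowest located minimum at ωB97M-V/def2-TZVP//B3LYP-D3(BJ)/def2-SVP in the gas phase.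

What does the zero-point energy do to this figure? According to the computed frequencies, going from electronic energy to electronic energy with zero-point energy at B3LYP-D3(BJ)/def2-SVP in the gas phase lowers the barrier, counted from the reactant at its lowest located minimum, by 1.4 kcal/mol. The result is a 28.1 kcal/mol barrier in electronic energy with zero-point energy above the reactant at its lowest located minimum at ωB97M-V/def2-TZVP//B3LYP-D3(BJ)/def2-SVP in the gas phase.

And the thermal terms that lead to the enthalpy? Here going from electronic energy to enthalpy at B3LYP-D3(BJ)/def2-SVP in the gas phase lowers the barrier, counted from the reactant at its lowest located minimum, by 1.9 kcal/mol. The chair then sits behind a 27.6 kcal/mol barrier in enthalpy above the reactant at its lowest located minimum at ωB97M-V/def2-TZVP//B3LYP-D3(BJ)/def2-SVP in the gas phase.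

Where does the free energy come out when every vibration is treated as harmonic? The frequencies yield a 30.4 kcal/mol barrier in free energy (harmonic, 1 atm) above the reactant at its lowest located minimum at ωB97M-V/def2-TZVP//B3LYP-D3(BJ)/def2-SVP in the gas phase. Counted as a shift, going from electronic energy to free energy (harmonic, 1 atm) at B3LYP-D3(BJ)/def2-SVP in the gas phase moves the barrier, counted from the reactant at its lowest located minimum, by 0.9 kcal/mol, which counts as about the same.

Does the standard state matter for a step in which one molecule becomes one molecule? The standard state of a free energy for dissolved species is a fixed reference concentration of one mole per litre for each species, in place of the reference pressure used for a gas. With that reference the harmonic treatment leads to a 30.4 kcal/mol barrier in free energy (harmonic, 1 M) above the reactant at its lowest located minimum at ωB97M-V/def2-TZVP//B3LYP-D3(BJ)/def2-SVP in the gas phase.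

What remains is the handling of the softest vibrations of the open chain and of the chair. With these modes treated after Grimme, going from electronic energy to free energy (low modes after Grimme, 1 atm) at B3LYP-D3(BJ)/def2-SVP in the gas phase moves the barrier, counted from the reactant at its lowest located minimum, by 0.2 kcal/mol, which counts as about the same. The same saddle point is then quoted with a 29.3 kcal/mol barrier in free energy (low modes after Grimme, 1 atm) above the reactant at its lowest located minimum at ωB97M-V/def2-TZVP//B3LYP-D3(BJ)/def2-SVP in the gas phase.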